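The question is how high the barrier of the step `C/[CH:2]=[CH:3]/[CH2:6][CH2:7]/[CH:8]=[CH:4]/c1ccccc1F>>C[C@@H:2]([CH:3]=[CH2:6])[C@@H:4](c1ccccc1F)[CH:8]=[CH2:7]` is, and how the quoted number varies with the level of theory.

C2 carries a methyl group and C4 carries a fluorophenyl group. C2 and C3 share a double bond, as do C8 and C4, and C6 and C7 are the two methylene carbons between them. C2-C4 forms and C6-C7 breaks. C3-C6 rises to a double bond, C7-C8 rises to a double bond, C2-C3 drops to a single bond and C8-C4 drops to a single bond. The step drawn here, read from left to right, is a Cope rearrangement. At the saddle point the reacting atoms form a ring of six atoms, in a chair.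

The forecaster reasoned that the fluorophenyl group at a bond-forming carbon would lower the barrier by delocalising radical character at the termini. The methyl group at the other forming terminus should help a little in the same direction. The forecaster concluded that the barrier would lie beneath that of the unsubstituted parent diene. The forecaster thought that the product would give up the conjugation of the fluorophenyl group with its double bond. The two new terminal double bonds should count for less than the two internal ones of the reactant. The new bond between two more substituted carbons was thought to offset some of this. The forecaster concluded that the reaction would be slightly uphill.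

Unless something else is named, barriers are counted from the reactant at its lowest located minimum and given in electronic energy, in the gas phase, at ωB97M-V/def2-TZVP//B3LYP-D3(BJ)/def2-SVP. The calculation gives a 38.8 kcal/mol barrier at ωB97M-V/def2-TZVP//B3LYP-D3(BJ)/def2-SVP in the gas phase, in electronic energy, above the reactant at its lowest located minimum. The blind forecast of 31.0 kcal/mol for the barrier in electronic energy above the reactant at its lowest located minimum at ωB97M-V/def2-TZVP//B3LYP-D3(BJ)/def2-SVP in the gas phase turned out 7.8 kcal/mol too low.

The same structures can be taken to other levels. With the saddle point and the minima on both sides kept as optimised at B3LYP-D3(BJ)/def2-SVP, the barrier in electronic energy above the reactant at its lowest located minimum in the gas phase comes to 33.6 kcal/mol at B3LYP-D3(BJ)/def2-SVP, 36.8 kcal/mol at M06-2X/def2-TZVP, 34.9 kcal/mol at PBE0-D3(BJ)/def2-TZVP, 39.0 kcal/mol at ωB97X-D/6-311+G(d,p) and 38.8 kcal/mol at ωB97M-V/def2-TZVP. Now the shifts, one at a time. First, in electronic energy in the gas phase, the change from B3LYP-D3(BJ)/def2-SVP to PBE0-D3(BJ)/def2-TZVP//B3LYP-D3(BJ)/def2-SVP raises the barrier, counted from the reactant at its lowest located minimum, by 1.3 kcal/mol. Next, in electronic energy in the gas phase, the change from B3LYP-D3(BJ)/def2-SVP to M06-2X/def2-TZVP//B3LYP-D3(BJ)/def2-SVP raises the barrier, counted from the reactant at its lowest located minimum, by 3.2 kcal/mol. Then, in electronic energy in the gas phase, the change from B3LYP-D3(BJ)/def2-SVP to ωB97X-D/6-311+G(d,p)//B3LYP-D3(BJ)/def2-SVP raises the barrier, counted from the reactant at its lowest located minimum, by 5.4 kcal/mol.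

The last question is where the step leads. The step has a 4.4 kcal/mol reaction energy at ωB97M-V/def2-TZVP//B3LYP-D3(BJ)/def2-SVP in the gas phase, in electronic energy, between the minima at the two ends of the path. The path shows a 7.9 kcal/mol reaction energy at B3LYP-D3(BJ)/def2-SVP in the gas phase, in electronic energy, between the minima at the two ends of the path. The calculation also yields a 4.2 kcal/mol reaction energy at ωB97M-V/def2-TZVP//B3LYP-D3(BJ)/def2-SVP in the gas phase, in electronic energy, between the reactant and the product, each at its lowest located minimum. The blind forecast of 4.0 kcal/mol for the reaction energy in electronic energy between the reactant and the product, each at its lowest located minimum at ωB97M-V/def2-TZVP//B3LYP-D3(BJ)/def2-SVP in the gas phase turned out 0.2 kcal/mol too low, which counts as a hit.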